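`[CH:9]#[N+:5][S-:4].CN(C)C(=O)[CH:3]=[C:1](C)C`

A: What happens to the reaction of `[CH:9]#[N+:5][S-:4]` with an alkene when the dimethylcarbamoyl group on C3 is replaced by a 3-pyridyl group?

B: Begin with what stays put. Both reactions use `[CH:9]#[N+:5][S-:4]`, a chain of three atoms with S4 at one end, N5 in the middle and C9 at the other end. Both alkenes carry two methyl groups on C1 and one hydrogen on C3, with a double bond joining C1 and C3. In both reactions two new bonds form, C9-C1 and S4-C3, while C1-C3 drops to a single bond and C9-N5 drops from a triple to a double bond. Each product is a five-membered ring with sulfur and nitrogen as neighbours.

Now the one difference. One alkene is `C[C:1](C)=[CH:3]C(=O)N(C)C`, which leads to `CN(C)C(=O)[C@@H:3]1[S:4][N:5]=[CH:9][C:1]1(C)C`. The other is `C[C:1](C)=[CH:3]c1cccnc1`, which leads to `C[C:1]1(C)[CH:9]=[N:5][S:4][C@@H:3]1c1cccnc1`. The varied group stands directly on C3, an atom that gains a bond, and S4 attaches at that atom. This leaves three questions. How high is the barrier with each group? How far have S4-C3 and C9-C1 come at each transition state? Where does each step end?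

Take the barrier now. For all the energies here, energies are given in electronic energy at ωB97M-V/def2-TZVP//B3LYP-D3(BJ)/def2-SVP in the gas phase, unless something else is named, and a barrier is counted from the separated molecules. In the calculation, going from the dimethylcarbamoyl member to the 3-pyridyl member raises the barrier in electronic energy above the separated molecules at ωB97M-V/def2-TZVP//B3LYP-D3(BJ)/def2-SVP in the gas phase by 1.8 kcal/mol, from 10.2 kcal/mol to 12.0 kcal/mol.

Next, the transition states. The bond at the carbon carrying the varied group is S4-C3, and C9-C1 closes at the other end of the alkene, on the carbon with the two methyl groups. For the progress of these bonds, bond orders are Wiberg bond orders in the IAO basis, at B3LYP-D3(BJ)/def2-SVP. As for the position along the path, the transition state is early in both members. Looking at the two new bonds one at a time and at how evenly they form, the two members are about the same in the mean share of their change in bond order that the two forming bonds have made, the share of its change in bond order that C9-C1 has made, the share of its change in bond order that S4-C3 has made and the synchronicity, all at the transition state.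

Then the end of the step, where each ring is complete. Here the reaction energy in electronic energy between the separate, relaxed molecules of the two sides at ωB97M-V/def2-TZVP//B3LYP-D3(BJ)/def2-SVP in the gas phase for the dimethylcarbamoyl member, -49.3 kcal/mol, is higher than that for the 3-pyridyl member, -51.4 kcal/mol.

One more look at the two barriers, now from the geometry calculations themselves: the barrier in electronic energy above the separated molecules at B3LYP-D3(BJ)/def2-SVP in the gas phase for the dimethylcarbamoyl member, 4.6 kcal/mol, is lower than that for the 3-pyridyl member, 6.2 kcal/mol.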